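Here is the drawing the forecaster was handed, and it thought of what a ring would have to give up in order to come apart: `C[c:6]1[n:9][n:8][n:7](-c2ccc(C3CCC3)cc2)[n:1]1>>C[C:6]#[N+:1][N-:7]c1ccc(C2CCC2)cc1.[N:9]#[N:8]`.

The step drawn here, read from left to right, is a loss of dinitrogen from a 2,5-disubstituted tetrazole to a nitrile imine.

Before anything else, read the drawing with me. You have a five-membered ring with four nitrogens and one carbon. Going round it you meet C6, N9, N8, N7 and N1. C6 carries a methyl group, and N7 carries a benzene ring with a cyclobutyl group at its far end. Which bonds have to go? Two ring bonds break, C6-N9 and N7-N8. N8 and N9 leave as dinitrogen. What stays behind is an open chain of C6, N1 and N7, with the methyl group at one end and the aryl group at the other, drawn with a plus charge on N1 and a minus charge on N7.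

So what would a mind do with this, with nothing but the structures to go on? The forecaster reasoned that the main cost would be the lost stabilization of the ring and the building of a high-energy dipole. In the forecaster's view the departing dinitrogen would be very stable, but the nitrile imine would not be. The forecaster assumed that such a fragmentation would need vigorous heating. The forecaster inferred a figure for the free-energy barrier from these costs.

And what should the saddle point look like? The forecaster argued that an uphill step should have a late transition state. It reasoned that the dipole would be complete only once the fragments had separated. Both breaking bonds should be stretched well beyond their ring values at that point. The forecaster mistook C6-N9 for the weaker partner, which in such a ring is normally the nitrogen-nitrogen bond, and it expected C6-N9 to stretch beyond N7-N8. It guessed a separate length for each of the two.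

Now open the calculation, and begin with the ring bonds themselves. What happens to C6-N9? The optimised structures give you C6-N9 at 1.36 Å at the reactant end of the path and C6-N9 at 1.78 Å at the transition state.

The forecast of 2.20 Å for C6-N9 was 0.42 Å too long.

Turn to the other breaking bond, and you find N7-N8 at 1.33 Å at the reactant end of the path and N7-N8 at 2.19 Å at the transition state.

The forecast of 2.00 Å for N7-N8 was 0.19 Å too short.

Lengths are one measure, and bonding is another. For the bonding, by bond order is meant the Wiberg bond order in the IAO basis, by charge the IAO charge, at B3LYP-D3(BJ)/def2-SVP. At the saddle point the two breaking bonds carry a C6-N9 bond order of 0.53 at the transition state and an N7-N8 bond order of 0.31. Three other ring bonds survive into the products, and you should look at two of them as well. The calculation has a C6-N1 bond order of 1.90 at the transition state and an N8-N9 bond order of 2.51.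

How far along the way is that, counted against the products? C6-N9 has covered 60% of the way to its product bond order at the transition state, and N7-N8 has covered 76% of the way to its product bond order. The two breaking bonds have made 68% of their change in bond order on average, and the calculation adds a synchronicity of 0.88 at the transition state. On the position of the saddle point along the path, the blind forecast that the transition state would be late holds: the transition state is late.

Does the path fall apart into separate events? Along the path the bonds change in one stage. Along the path C6-N9 lags behind N7-N8.

Where does the charge go meanwhile? Compare each atom with itself. On N7 you have a charge of 0.15 e on N7 at the reactant end of the path and a charge of -0.18 e on N7 at the transition state. N8 shows a charge of -0.10 e on N8 at the reactant end of the path and a charge of -0.04 e on N8 at the transition state. On N9 you read a charge of -0.21 e on N9 at the reactant end of the path and a charge of -0.06 e on N9 at the transition state. The ring carbon has a charge of 0.19 e on C6 at the reactant end of the path and a charge of 0.12 e on C6 at the transition state.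

Now to the energy, which we have kept for the end. Energies are given in free energy (harmonic, 1 M) at ωB97M-V/def2-TZVP//B3LYP-D3(BJ)/def2-SVP in the gas phase, unless something else is named, and a barrier is counted from the minimum at the reactant end of the path. What separates the two ends of the path? The calculation arrives at a reaction energy in free energy (harmonic, 1 M) between the minima at the two ends of the path at ωB97M-V/def2-TZVP//B3LYP-D3(BJ)/def2-SVP in the gas phase that comes to 13.0 kcal/mol.

Next, watch the barrier. Going from the gas phase to a conductor-like polarizable continuum model of toluene at B3LYP-D3(BJ)/def2-SVP, in electronic energy, moves the barrier, counted from the reactant at its lowest located minimum, by 0.7 kcal/mol, which counts as about the same. Going from the gas phase to the SMD (solvation model based on density) continuum model of toluene at B3LYP-D3(BJ)/def2-SVP, in electronic energy, raises the barrier, counted from the reactant at its lowest located minimum, by 1.4 kcal/mol. Going from the gas phase to the SMD (solvation model based on density) continuum model of acetonitrile at B3LYP-D3(BJ)/def2-SVP, in electronic energy, raises the barrier, counted from the reactant at its lowest located minimum, by 1.7 kcal/mol.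

And how high is the barrier itself, across the five functional and basis combinations? On the geometries optimised at B3LYP-D3(BJ)/def2-SVP, the saddle point's and those of the minima on both sides, the barrier in free energy (harmonic, 1 M) above the minimum at the reactant end of the path in the gas phase comes to 36.1 kcal/mol at B3LYP-D3(BJ)/def2-SVP, 32.8 kcal/mol at B3LYP-D3(BJ)/def2-TZVP, 42.6 kcal/mol at M06-2X/def2-TZVP, 44.0 kcal/mol at ωB97X-D/def2-TZVP and 43.9 kcal/mol at ωB97M-V/def2-TZVP. The blind forecast of 37.0 kcal/mol for the barrier in free energy (harmonic, 1 M) above the minimum at the reactant end of the path at ωB97M-V/def2-TZVP//B3LYP-D3(BJ)/def2-SVP in the gas phase was 6.9 kcal/mol too low.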